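`FC(F)(F)O[C@H:2]1[CH2:7][C:4](c2ccccc2)=[N:9]1>>FC(F)(F)O/[CH:2]=[N:9]/[C:4](c1ccccc1)=[CH2:7]`

`COC[C@@H:2]1[CH2:7][C:4](c2ccccc2)=[N:9]1>>COC/[CH:2]=[N:9]/[C:4](c1ccccc1)=[CH2:7]`

Read from left to right, both reactions drawn here are of one class: each is a four-electron ring opening of a 1-azetine.

What stays the same in both reactions is the ring and the way it comes apart. Each starting material is a four-membered ring of three carbons and one nitrogen, with one carbon-nitrogen double bond in the ring and a phenyl group on the carbon of that double bond. Going round the ring, C2 carries a hydrogen and the varied group, C7 is the ring methylene, C4 carries the phenyl group, and N9 links C4 back to C2, with C4-N9 drawn as the double bond.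

The trifluoromethoxy member and the methoxymethyl member change in the same way. C7-C2 breaks and the ring opens. C7-C4 rises to a double bond, N9-C2 rises to a double bond, and C4-N9 drops to a single bond.

The one group that differs sits directly on C2, an end of the bond that breaks. The trifluoromethoxy member has a trifluoromethoxy group there, joined through its oxygen. The methoxymethyl member has a methoxymethyl group there, joined through its methylene carbon.

Each product is an open chain running C7, C4, N9, C2, with two double bonds separated by one single bond. C7 is now a terminal methylene, C4 still bears the phenyl group, and C2 still bears its hydrogen and the varied group.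

Both levels use one set of geometries, optimised at B3LYP-D3(BJ)/def2-SVP; two barriers that lie 1.0 kcal/mol or less apart count as too close to call; the numbers compared are electronic energies in the gas phase; the zero of both barriers is the reactant at its lowest located minimum.

At B3LYP-D3(BJ)/def2-SVP the calculation gives 27.1 kcal/mol for the trifluoromethoxy member and 33.6 kcal/mol for the methoxymethyl member, a gap of 6.5 kcal/mol with the trifluoromethoxy member as the lower.

The trifluoromethoxy member's barrier stands at 27.0 kcal/mol and the methoxymethyl member's at 31.4 kcal/mol at B3LYP-D3(BJ)/def2-TZVP; the trifluoromethoxy member's is the lower by 4.4 kcal/mol.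

With the change of level the trifluoromethoxy member's barrier moves by -0.1 kcal/mol and the methoxymethyl member's by -2.2 kcal/mol; the gap, the methoxymethyl member's barrier less the trifluoromethoxy member's, goes from +6.5 kcal/mol to +4.4 kcal/mol: a move of 2.1 kcal/mol.

For the 399 pairs counted in this class, which 336 reactions make up, the same change of level moves a barrier by 1.3 kcal/mol in the median and a pair's gap by 0.3 kcal/mol, sizes without sign; eight of ten gaps move by 1.0 kcal/mol or less; among the 266 pairs with a called gap at B3LYP-D3(BJ)/def2-SVP the order is the same at B3LYP-D3(BJ)/def2-TZVP for 243, the other way round for none and too close to call for 23; the count takes in this pair too.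

For a further pair of this class, take the gap at B3LYP-D3(BJ)/def2-SVP as the estimate of the gap at B3LYP-D3(BJ)/def2-TZVP, usually to within 1.0 kcal/mol; a single barrier is another matter: its median move, 1.3 kcal/mol, is at least twice the gap's, 0.3 kcal/mol; these numbers are on the change of level alone, not on how true either level is.

Here the gap moves by 2.1 kcal/mol, which is beyond the allowance of 1.0 kcal/mol; the pair's order holds: the trifluoromethoxy member has the lower barrier at B3LYP-D3(BJ)/def2-SVP and at B3LYP-D3(BJ)/def2-TZVP.

How often such an estimate holds was counted on some computed cases of the class; for further cases it may hold less often.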